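Look at the reactant `C[S@:8](=[O:3])[C@H:5]1[CH2:9]CCCC1=O` with me. A methyl group and the oxygen O3 sit on the sulfur S8, and S8 is attached to the ring carbon C5. On one side of C5 stands the ketone carbon of the six-membered ring, on the other C9, which carries H9. What has to happen? H9-O3 forms, H9-C9 breaks, C5-S8 breaks, S8-O3 drops to a single bond, and C9-C5 rises to a double bond. The products are `CSO` and `O=C1C=CCCC1`.

How high would you put the barrier from the structures alone? The forecaster reasoned that the neighbouring ketone should weaken the bond from C5 to sulfur. It expected the developing double bond to profit from conjugation with that ketone. It also thought that the ring should keep the sulfinyl group and H9 close to the arrangement needed. Against this, the forecaster judged that a cyclic arrangement with a hydrogen in flight should still cost energy. For the reaction energy, the forecaster argued that the bonds exchanged should come close to balancing, and it expected a climb to the products.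

Now to the energies, and here is the convention: barriers are counted from the reactant at its lowest located minimum; unless something else is named they are given in electronic energy, in the gas phase, at ωB97M-V/def2-TZVP//B3LYP-D3(BJ)/def2-SVP. The saddle point stands at a barrier in electronic energy above the reactant at its lowest located minimum at ωB97M-V/def2-TZVP//B3LYP-D3(BJ)/def2-SVP in the gas phase that comes to 33.3 kcal/mol. On that height, the blind forecast of 27.0 kcal/mol for the barrier in electronic energy above the reactant at its lowest located minimum at ωB97M-V/def2-TZVP//B3LYP-D3(BJ)/def2-SVP in the gas phase came out 6.3 kcal/mol too low. The blind forecast of 6.0 kcal/mol for the reaction energy in electronic energy between the separate, relaxed molecules of the two sides at ωB97M-V/def2-TZVP//B3LYP-D3(BJ)/def2-SVP in the gas phase came out 8.6 kcal/mol too low.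

Is this the only number you can call the barrier? Walk through the kinds of energy. With the vibrations in their ground state, going from electronic energy to electronic energy with zero-point energy at B3LYP-D3(BJ)/def2-SVP in the gas phase lowers the barrier, counted from the reactant at its lowest located minimum, by 3.7 kcal/mol. The thermal terms come next: going from electronic energy to enthalpy at B3LYP-D3(BJ)/def2-SVP in the gas phase lowers the barrier, counted from the reactant at its lowest located minimum, by 3.8 kcal/mol. The step beyond that yields a barrier in free energy (harmonic, 1 atm) above the reactant at its lowest located minimum at ωB97M-V/def2-TZVP//B3LYP-D3(BJ)/def2-SVP in the gas phase that comes to 29.4 kcal/mol. With the soft vibrations handled separately, you get a barrier in free energy (low modes after Grimme, 1 atm) above the reactant at its lowest located minimum at ωB97M-V/def2-TZVP//B3LYP-D3(BJ)/def2-SVP in the gas phase that comes to 29.5 kcal/mol. The standard state of a free energy for dissolved species fixes each at unit molar concentration in place of unit pressure. In that state the calculation gives a barrier in free energy (low modes after Grimme, 1 M) above the reactant at its lowest located minimum at ωB97M-V/def2-TZVP//B3LYP-D3(BJ)/def2-SVP in the gas phase that comes to 29.5 kcal/mol.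

And from where do you count? A second starting point is the minimum in which the path itself ends, and from there you have a barrier in electronic energy above the minimum at the reactant end of the path at ωB97M-V/def2-TZVP//B3LYP-D3(BJ)/def2-SVP in the gas phase that comes to 28.3 kcal/mol.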